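The pentafluorophenyl member: `Fc1c(F)c(F)c(/[N:8]=[CH:6]/[C:3]2=[C:4]([CH3:9])CCC2)c(F)c1F>>Fc1c(F)c(F)c([NH:8]/[CH:6]=[C:3]2/CCC[C:4]2=[CH2:9])c(F)c1F`

The 2-fluorophenyl member: `Fc1ccccc1/[N:8]=[CH:6]/[C:3]1=[C:4]([CH3:9])CCC1>>Fc1ccccc1[NH:8]/[CH:6]=[C:3]1/CCC[C:4]1=[CH2:9]`

Each of the two reactions drawn here, read from left to right, is a [1,5] sigmatropic shift of hydrogen from a methyl group, cis to the imine carbon and facing the lone pair of nitrogen, to the nitrogen of a 1-azadiene, giving a dienamine.

Both reactions share one core and move one hydrogen in the same way. Each starting molecule has a five-membered carbon ring holding one double bond. The ends of that double bond are C3 and C4. C4 carries a methyl group, whose carbon is C9 and whose hydrogens include H9. C3 carries the imine unit, with C6 as its carbon and N8 as its nitrogen. In the pentafluorophenyl member and the 2-fluorophenyl member alike, the H9-C9 bond breaks and the H9-N8 bond forms. C4-C3 drops to a single bond and C9-C4 rises to a double bond. C3-C6 rises to a double bond and C6-N8 drops to a single bond.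

The one group that differs is the aryl ring on N8. The pentafluorophenyl member has fluorine on all five ring carbons that are not joined to N8. The 2-fluorophenyl member has one fluorine, on a ring carbon next to the one joined to N8, and hydrogen on the other four. This group stands directly on N8, an atom that gains a bond in the reaction. In each product, N8 holds the former H9, its aryl ring and C6, while C9 is a methylene end on C4. Both carbon-carbon double bonds of the product lie outside the ring.

A barrier means, for both members, the height above the reactant at its lowest located minimum; the geometries come from the gas phase for both media; the barriers are given in electronic energy, all of them at B3LYP-D3(BJ)/def2-SVP; gaps of 1.0 kcal/mol or less are left uncalled.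

In the gas phase one finds a barrier of 26.2 kcal/mol for the pentafluorophenyl member and of 28.1 kcal/mol for the 2-fluorophenyl member: the two lie 1.9 kcal/mol apart, and the pentafluorophenyl member has the lower barrier.

In a conductor-like polarizable continuum model of acetonitrile the calculation gives 26.7 kcal/mol for the pentafluorophenyl member and 28.9 kcal/mol for the 2-fluorophenyl member; between the two lies a gap of 2.2 kcal/mol, the pentafluorophenyl member being the lower.

Going from the gas phase to the conductor-like model of acetonitrile, the barrier of the pentafluorophenyl member moves by +0.5 kcal/mol, that of the 2-fluorophenyl member by +0.8 kcal/mol; the gap, the 2-fluorophenyl member's barrier less the pentafluorophenyl member's, goes from +1.9 kcal/mol to +2.2 kcal/mol: a move of 0.3 kcal/mol.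

For the 163 pairs counted in this class, which 135 reactions make up, a gap moves by 0.4 kcal/mol in the median where a barrier moves by 0.5 kcal/mol (sizes alone), and by 1.0 kcal/mol or less in eight pairs of ten; of the 91 pairs with a called gap in the gas phase the order is the same in the conductor-like model of acetonitrile for 85, the other way round for none and too close to call for 6; this pair is among those counted.

If a further pair of this class is in question, the estimate of the gap in the conductor-like model of acetonitrile is the gap in the gas phase, to within 1.0 kcal/mol in eight cases of ten; the barriers themselves move somewhat further: 0.5 kcal/mol in the median against 0.4 kcal/mol, less than twice as far; these numbers are on the change of medium alone, not on how true the continuum model is.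

Worked on this pair: a move of 0.3 kcal/mol, within the allowance of 1.0 kcal/mol; the order of the two holds, with the pentafluorophenyl member the lower in the gas phase as in the conductor-like model of acetonitrile.

How often such an estimate holds was counted on some computed cases of the class; for further cases it may hold less often.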